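`CO[C:1](=[O:8])[N-:9][N+:7]#[C:5]C1OCCO1`

A methoxy group and the carbonyl oxygen O8 sit on C1, and a dioxolane ring sits on C5, attached through the carbon between its two oxygen atoms: `CO[C:1](=[O:8])[N-:9][N+:7]#[C:5]C1OCCO1>>CO[c:1]1[o:8][c:5](C2OCCO2)[n:7][n:9]1`.

As drawn, from left to right, this step is a ring closure of an N-acyl nitrile imine to a 1,3,4-oxadiazole. The ring closes through the carbonyl oxygen of the alkoxycarbonyl group on nitrogen, not through that group's alkoxy oxygen.

The reactant `CO[C:1](=[O:8])[N-:9][N+:7]#[C:5]C1OCCO1` has C1 bonded to N9, which bears a formal negative charge. N9 is bonded to N7, which bears a formal positive charge, and N7 is joined to C5 by a triple bond. The product `CO[c:1]1[n:9][n:7][c:5](C2OCCO2)[o:8]1` carries no formal charges and holds a five-membered ring of two carbon atoms, two nitrogen atoms and one oxygen atom. The new bond is C5-O8, which forms between the carbonyl oxygen and the carbon at the end of the triple bond. C1-O8 drops to a single bond. N9-C1 rises to a double bond. C5-N7, a triple bond in the reactant, is a double bond in the product.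

The barriers told here are electronic energies, all at B3LYP-D3(BJ)/def2-SVP; the structures are the gas-phase ones throughout, and a solvent model is laid on them in single-point calculations; every barrier is taken from the reactant at its lowest located minimum. For this step a barrier of 11.4 kcal/mol in the gas phase stands beside one of 11.6 kcal/mol in a conductor-like polarizable continuum model of toluene; that makes a shift of +0.2 kcal/mol. Among the steps counted for the class, 134 in all, a median shift of +0.8 kcal/mol is found, and a span of +0.3 kcal/mol to +1.0 kcal/mol for eight of ten; this step belongs to those counted and lies below that span. As for a further step of this class, the class's rule gives that step's barrier in the conductor-like model of toluene as the one in the gas phase plus 0.8 kcal/mol, plus or minus 0.5 kcal/mol, the span's greatest distance from the median; the margin is as wide as the shift scatters in the class and says nothing of a model's accuracy; with 0.5 kcal/mol of margin on 0.8 kcal/mol, eight cases of ten share the sign of the shift, while its size runs from +0.3 kcal/mol to +1.0 kcal/mol. This step's barrier by the rule is 11.4 kcal/mol plus 0.8 kcal/mol, which is 12.2 kcal/mol, while the conductor-like model of toluene gives 11.6 kcal/mol; the gap, 0.6 kcal/mol, lies outside the margin; had nothing been added, only 0.2 kcal/mol would lie between the two: this step is served better without the rule.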